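The bonds to make and break, named by their atom labels, are read off this drawing: `C[Si](C)(C)Oc1ccc[n:6][c:9]1[N:5]=[N+:8]=[N-:7]>>C[Si](C)(C)Oc1ccc[n:6]2[c:9]1[n:5][n:8][n:7]2`. The step drawn here, read from left to right, is an azide-tetrazole ring closure. N6-N7 is the one bond to make, and the drawing has none that breaks. On the left stands a pyridine with an open azide chain: N6 is the ring nitrogen, C9 is the ring carbon bonded to it, and C9 carries the three-nitrogen chain N5, N8, N7, with N7 at its end. As drawn, N8 bears a positive formal charge, N7 a negative one, and N6 none. On the right stands a tetrazole fused to the pyridine ring, with no formal charge drawn on any atom. The new bond N6-N7 closes a five-membered ring of N6, C9, N5, N8 and N7, and N6 and C9 are the two atoms it shares with the six-membered ring. N6 has two ring neighbours on the left and three on the right, and N7, an end atom on the left, is a ring atom on the right. C9-N5, drawn single on the left, and N8-N7, drawn double on the left, are both bonds of the new ring. The other ring carbon bonded to C9 carries the oxygen of a trimethylsilyl ether. The class is one in which one molecule becomes another; both reaction energies are differences between the reactant and the product, each at its lowest located minimum, product side less reactant side; energies, geometries and harmonic frequencies alike come from B3LYP-D3(BJ)/def2-SVP, gas phase. This step's reaction energy is -2.6 kcal/mol in electronic energy and -1.3 kcal/mol with zero-point energy: a correction of +1.3 kcal/mol. Zero-point energy is what vibrations hold even at absolute zero; no molecule is gained or lost here, so the correction reflects stiffer or softer vibrations, not more or fewer of them. Across all classes, over 14,077 computed steps in which one molecule becomes another (none larger than 26 non-hydrogen atoms), around a median of 0.0 kcal/mol, four in five of the corrections lie from -0.9 kcal/mol to +1.8 kcal/mol; for any such step of a class not counted here the electronic reaction energy stands as the estimate; margin 1.8 kcal/mol. Within the class, over 401 counted steps, the correction has its median at +1.0 kcal/mol; +0.9 kcal/mol to +1.7 kcal/mol holds four of five; this step lies inside that range. To estimate the reaction energy with zero-point energy of a further step of this class, add 1.0 kcal/mol to its electronic reaction energy and allow 0.7 kcal/mol, that range's farthest reach from its median; the margins told here describe the correction's spread, not the reaction energy's accuracy. On this step the coarser rule adds nothing: -2.6 kcal/mol against -1.3 kcal/mol computed, 1.3 kcal/mol apart, inside the coarser rule's margin of 1.8 kcal/mol. With the class known, -2.6 kcal/mol plus 1.0 kcal/mol comes to -1.6 kcal/mol, which leaves 0.3 kcal/mol to the computed -1.3 kcal/mol, inside the class's margin of 0.7 kcal/mol; on this step the class's rule is the closer of the two.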